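Start with the groups on the reacting atoms, and read this reaction from left to right: `C[Si](C)(C)C[C@@:6]1(F)[CH:7]=[CH:8][C:5]1=O>>C[Si](C)(C)C/[C:6](F)=[CH:7]/[CH:8]=[C:5]=O`. As drawn, from left to right, this step is an electrocyclic ring opening of a cyclobutenone to a vinylketene.

What sits on C6? A fluorine atom and a trimethylsilylmethyl group, whose methylene carbon links C6 to a silicon atom bearing three methyl groups. Add its two ring neighbours, C5 and C7, and you see that C6 carries four different groups: it is the stereocentre of the molecule. And next to C6? C5 is the carbonyl carbon, holding its oxygen by a double bond and joined to C6 and C8. C7 and C8 each carry one hydrogen and share the double bond of the ring. Walk round the ring and you count four members: C5, C6, C7, C8.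

Which bonds change? Compare the two sides and take them one at a time. C5-C6, the link between the carbonyl carbon and the carbon with the fluorine, breaks, and the ring opens there. C7-C6 rises to a double bond. C8-C7 drops to a single bond. C5-C8 rises to a double bond. The fluorine and the trimethylsilylmethyl group stay on C6 throughout.

What is new on the right? The four carbons now form an open chain. C6 has become a doubly bonded carbon with fluorine and the trimethylsilylmethyl group as its substituents, and it is no longer a stereocentre. C5 stands at the end of the chain, with a double bond to C8 and a double bond to oxygen: that is the ketene end.

Geometries from B3LYP-D3(BJ)/def2-SVP; on them electronic energies in the gas phase, barriers from the minimum at the reactant end of the path.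

Between B3LYP-D3(BJ)/def2-SVP and B3LYP-D3(BJ)/def2-TZVP this step's barrier moves by -1.1 kcal/mol: from 31.8 kcal/mol to 30.7 kcal/mol.

That move has a median of -1.4 kcal/mol in its class (95 steps computed alike) and runs from -1.9 kcal/mol to -1.1 kcal/mol in eight of ten: this step lies at the upper edge of that span.

For a next step of this class computed alike: add the class's median to the barrier at B3LYP-D3(BJ)/def2-SVP and allow for 0.5 kcal/mol: in eight of ten or more of these steps the sum lay that near the barrier at B3LYP-D3(BJ)/def2-TZVP.

For this step the sum is 30.4 kcal/mol and the barrier at B3LYP-D3(BJ)/def2-TZVP 30.7 kcal/mol: 0.3 kcal/mol apart, within the allowance; taken as it is, the barrier at B3LYP-D3(BJ)/def2-SVP misses that at B3LYP-D3(BJ)/def2-TZVP by 1.1 kcal/mol; this step is one of the 95 steps counted.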